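How far along its path does the saddle point of this allylic selenoxide step lie, and where does that place the step among the others of its class?

Selenium is the centre of the reactant, `C[Se@@:1](=[O:5])[CH2:4]/[CH:7]=[CH:6]/c1ccncc1`: Se1 bears a methyl group, the doubly bonded oxygen O5 and the methylene carbon C4. C4 carries two hydrogens and is joined to C7. C7 carries one hydrogen and a double bond to C6. C6 carries one hydrogen and a pyridine ring, attached through the ring carbon opposite the ring nitrogen. The drawing marks Se1 as a stereocentre.

The product is `C[Se:1][O:5][C@@H:6](c1ccncc1)[CH:7]=[CH2:4]`. Here O5 links Se1 to C6, and Se1 bears only the methyl group and O5. C6 bears O5, one hydrogen, the pyridine ring and C7. C7 and C4 make up a terminal vinyl group. The drawing marks C6 as a stereocentre and carries no such mark at Se1.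

The step drawn here, read from left to right, is a [2,3]-sigmatropic rearrangement of an allylic sulfoxide or selenoxide (the Mislow-Evans type).

Setting the two drawings side by side gives the bond changes. One new bond appears: C6-O5 forms, joining the oxygen on selenium to the alkene carbon that bears the pyridine ring. One bond goes: C4-Se1 breaks, parting the methylene carbon from selenium. Three other bonds change their order. C7-C4 rises to a double bond, C6-C7 drops to a single bond, and Se1-O5 drops to a single bond. The methyl group on Se1 and the pyridine ring on C6 come through the step intact, and none of their bonds stands among those that change. The carbon chain of C4, C7 and C6 also stays in one piece and in the same sequence. What differs between the two ends is the place of its double bond and the atom attached to it: selenium on C4 in the reactant, oxygen on C6 in the product. At the saddle point, Se1, O5, C6, C7 and C4 form a ring of five atoms.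

A bond's progress is the share made of its change in Wiberg bond order from end to end of the path; the energies, electronic, in the gas phase, at B3LYP-D3(BJ)/def2-SVP, count from the minimum at the reactant end of the path. 8.4 kcal/mol is the barrier, -13.9 kcal/mol the reaction energy. The saddle point in numbers: C6-O5 2.10 Å (bond order 0.33) and C4-Se1 2.61 Å (bond order 0.34). The 96 steps of its class, computed alike, have a median of 45% for how far the two forming and breaking bonds have come at the saddle point, and eight of ten lie between 39% and 49%; here it is 44% on the mean: this step lies inside that span. These steps split at their median reaction energy, -10.2 kcal/mol: the more downhill half has its saddle points at a median of 43%, the other half at 47%: in this class the bonds have come less far at the saddle points of the more downhill steps; this step is of the more downhill half. Beside two other classes computed alike, from the most downhill on, each with its median reaction energy and the median of how far the bonds have come at its saddle points: a 1,3-dipolar cycloaddition of an azomethine imine to an alkyne, 58 steps: -58.4 kcal/mol, 24%; this step's class, 96 steps: -10.2 kcal/mol, 45%; a [1,5]-sigmatropic hydrogen shift, 624 steps: -1.7 kcal/mol, 49%. In this step's class the bonds have come within 6 points of the class's median in eight of ten or more of the steps: so much to allow for on a next step of the class; less far the more downhill that next step is. On the same geometries the more reliable ωB97M-V/def2-TZVP gives this step a barrier of 16.6 kcal/mol. At ωB97M-V/def2-TZVP the median reaction energy for this step's class would be about -1 kcal/mol in place of -10.2 kcal/mol.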